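`CO[B:1](OC)[C@H:6]1[CH:4]=[CH:3][CH:2]=[C:9]1c1ccncc1>>CO[B:1](OC)[C@@H:4]1[CH:6]=[C:9](c2ccncc2)[CH:2]=[CH:3]1`

`CO[B:1](OC)[C@@H:6]1[CH:4]=[CH:3][CH:2]=[C:9]1C(F)F>>CO[B:1](OC)[C@H:4]1[CH:6]=[C:9](C(F)F)[CH:2]=[CH:3]1`

One class holds both reactions shown: taken from left to right as drawn, either one is a [1,5]-sigmatropic shift of a boryl group around a cyclopentadiene ring.

The single change between the two structures is the group on C9: a 4-pyridyl ring in the 4-pyridyl member, a difluoromethyl group in the difluoromethyl member. On the left-hand side of each reaction stands one molecule, a cyclopentadiene with the ring carbons C6, C4, C3, C2 and C9, in which the dimethoxyboryl group is attached through B1 to the saturated ring carbon C6. On the right-hand side stands one isomer of that molecule, with the dimethoxyboryl group on C4, now the saturated ring carbon. For both members, B1-C4 forms and B1-C6 breaks. In the ring, C6-C9 and C3-C2 each rise to a double bond, while C4-C3 and C2-C9 each drop to a single bond. The changed group is bonded to C9 on both sides, and C9 is an atom whose ring bonds change. On the left-hand side, C9 is also next to C6, the carbon that carries boron. On the right-hand side, C4 carries boron, and C6 lies between C9 and C4 in the ring.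

The structures of reactants and products were optimised once, at B3LYP-D3(BJ)/def2-SVP, and both levels use them; gas phase and electronic energy are common to the four reaction energies; a reaction energy is, for both members, the difference between the reactant and the product, each at its lowest located minimum, left-hand side subtracted from right-hand side; reaction energies are ranked with their signs, the more negative being the lower, and not ranked at 1.0 kcal/mol or less apart.

For the reaction energy at B3LYP-D3(BJ)/def2-SVP the calculation returns 3.6 kcal/mol for the 4-pyridyl member and 2.6 kcal/mol for the difluoromethyl member: a difference of 1.0 kcal/mol, too close to call.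

At B3LYP-D3(BJ)/def2-TZVP the 4-pyridyl member shows a reaction energy of 2.8 kcal/mol, the difluoromethyl member one of 1.3 kcal/mol; the two differ by 1.5 kcal/mol, with the difluoromethyl member the lower.

The difluoromethyl member's reaction energy less the 4-pyridyl member's equals the energy of an exchange on paper, in which the difluoromethyl member's reaction runs forwards and the 4-pyridyl member's backwards.

As the level changes, the 4-pyridyl member's reaction energy shifts by -0.8 kcal/mol, the difluoromethyl member's by -1.3 kcal/mol; that takes the difference from -1.0 kcal/mol to -1.5 kcal/mol: a change of 0.5 kcal/mol.

Within the class (71 counted pairs from 53 reactions), 0.2 kcal/mol is the median size of a difference's change, 0.3 kcal/mol that of a reaction energy's shift; in eight pairs out of ten the change is 0.6 kcal/mol or less; ranking is possible at B3LYP-D3(BJ)/def2-SVP for 49 pairs: at B3LYP-D3(BJ)/def2-TZVP the ranking comes out the same in 46, opposite in none, too close to call in 3; the pairs counted for the class include this pair.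

Looking ahead to the next pair of this class, the difference at B3LYP-D3(BJ)/def2-SVP is kept as the estimate at B3LYP-D3(BJ)/def2-TZVP, with 0.6 kcal/mol either way covering eight cases out of ten; the ranking is kept in 46 of 49 ranked pairs; for a single reaction energy the median shift is 0.3 kcal/mol: above a difference's 0.2 kcal/mol, yet under twice that; the counts compare one setting with the other and give no verdict on either level.

For this pair the rule is off by 0.5 kcal/mol, a miss within the 0.6 kcal/mol that covers eight pairs in ten; at B3LYP-D3(BJ)/def2-SVP no lower member can be named, while at B3LYP-D3(BJ)/def2-TZVP the difluoromethyl member lies lower.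

How often such an estimate holds was counted on some computed cases of the class; for further cases it may hold less often.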